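Which bonds have to be made, and which have to change, in `C=C[C:9]#[N+:3][O-:7].CC[C:8](C)=[CH2:2]>>C=C[C:9]1=[N:3][O:7][C@:8](C)(CC)[CH2:2]1`? Two new bonds form: C9-C2 and O7-C8. Is anything broken outright? As drawn, no: no atom leaves, and every atom of both reactants ends up in the one product. What you do see is bond order being lost. C9-N3 is a triple bond on the left and drops to a double bond on the right. C2-C8 is a double bond in the alkene and drops to a single bond. N3-O7 is drawn as a single line on both sides.

Now read the two reactants. `C=C[C:9]#[N+:3][O-:7]` is a nitrile oxide: a chain of C9, N3 and O7, with a plus charge on N3, a minus charge on O7 and a vinyl group on C9. Its two ends are C9 and O7. What does the other reactant bring? `[CH2:2]=[C:8](C)CC` is an alkene with a methylene end, C2, and a carbon, C8, that carries a methyl and an ethyl group.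

Which end goes to which? The product tells you: `C=C[C:9]1=[N:3][O:7][C@:8](C)(CC)[CH2:2]1` has O7 on C8 and C9 on the methylene carbon C2. Walk round the ring: C9, N3, O7, C8, C2, and back to C9. That is a five-membered ring with C9-N3 as its double bond. C8 is now a stereocentre bearing O7, C2, the methyl and the ethyl group. The formal charges on N3 and O7 are gone from the drawing. The vinyl group stays on C9, and its double bond takes no part in the change. The calculation has a single saddle point for this change, and at it the reacting atoms form a ring of five atoms.

No structure was relaxed in a solvent: each number there rests on single points at the gas-phase geometries and is set against the gas phase; energies are electronic, at B3LYP-D3(BJ)/def2-SVP, the barrier counted from the complex of the two partners; 0.5 kcal/mol or less counts as about the same. For this ring-forming step the calculation finds a barrier of 13.6 kcal/mol in the gas phase. For acetonitrile, the conductor-like model raises the barrier by 0.2 kcal/mol; SMD raises it by 0.2 kcal/mol: both count as about the same as in the gas phase. For toluene, the conductor-like model raises the barrier by 0.1 kcal/mol; SMD raises it by 0.4 kcal/mol: both count as about the same as in the gas phase. C8 carries the methyl and the ethyl group in all of these structures. Acetonitrile and toluene leave the barrier about where the other does, 0.1 kcal/mol apart, both in the conductor-like model. The charges are IAO charges. The labelled atoms are C9, N3 and O7 of the nitrile oxide and C2 and C8 of the alkene; at them C9-C2 and O7-C8 form, C9-N3 drops to a double bond and C2-C8 drops to a single bond. At the transition state the labelled atoms bear about as much charge, signs aside, as at the reactant end of the path. Take 100 steps computed alike whose labelled atoms bear about as much charge, signs aside, at the transition state: acetonitrile in the conductor-like model lowers the barrier in 51 of them, leaves it about the same in 33 and raises it in 16; this step is among the 33 with about the same barrier; in SMD acetonitrile leaves this step's barrier about the same.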